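Start with what is drawn. The diene `COC/[CH:5]=[CH:2]/[CH:1]=[CH2:8]` carries a methoxymethyl group on C5, one of its two ends, and its other end, C8, is a plain methylene. The dienophile `O=C[C:9](Br)=[CH2:3]` has both bromine and a formyl group on C9, and its other alkene carbon, C3, is a plain methylene as well.

These partners can join in two ways. The ortho paths form C8-C3 and C5-C9. The meta paths form C8-C9 and C5-C3. In every path C1-C2 rises to a double bond, while C8-C1, C2-C5 and C3-C9 each drop to a single bond. The endo ortho reaction is written `COC/[CH:5]=[CH:2]/[CH:1]=[CH2:8].O=C[C:9](Br)=[CH2:3]>>COC[C@H:5]1[CH:2]=[CH:1][CH2:8][CH2:3][C@@:9]1(Br)C=O`, and the endo meta reaction is written `COC/[CH:5]=[CH:2]/[CH:1]=[CH2:8].O=C[C:9](Br)=[CH2:3]>>COC[C@@H:5]1[CH:2]=[CH:1][CH2:8][C@:9](Br)(C=O)[CH2:3]1`. Each way of joining also comes under two names with the same bonds, which gives four paths: endo ortho, endo meta, exo ortho and exo meta.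

The forecaster reasoned that the formyl group would draw density away from C3 and make it the more electrophilic carbon of the dienophile. It reasoned that the weak donor on C5 would raise density mostly at C8. The forecaster expected that pairing C8 with C3 would be the best orbital match, which would put both ortho paths below both meta paths. It argued that the meta paths would have to form C8-C9 to a doubly substituted carbon. The forecaster judged that an endo formyl group would gain little from an acyclic diene. It expected that exo would lie slightly below endo in each pair, giving exo ortho, endo ortho, exo meta and endo meta from the lowest barrier up.

Unless something else is named, an energy here is an electronic energy at ωB97M-V/def2-TZVP on geometries from B3LYP-D3(BJ)/def2-SVP in the gas phase, and a barrier is counted from the separated molecules. For the order of the four barriers, the blind forecast that the barriers would rise in the order the exo ortho path, the endo ortho path, the exo meta path and the endo meta path does not hold: in rising order of the barrier in electronic energy above the separated molecules at ωB97M-V/def2-TZVP//B3LYP-D3(BJ)/def2-SVP in the gas phase: the endo ortho path, 13.6 kcal/mol; the endo meta path, 14.7 kcal/mol, and the exo ortho path, 15.1 kcal/mol, and the exo meta path, 15.3 kcal/mol, about the same.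

What do the four transition states look like? By bond order is meant the Wiberg bond order in the IAO basis, by charge the IAO charge, at B3LYP-D3(BJ)/def2-SVP. All four have the reacting atoms in a ring of six atoms, with the formyl group s-cis to the reacting C3-C9 double bond. The endo ortho path shows 1.99 Å for C8-C3 and 2.84 Å for C5-C9 at the transition state of the endo ortho path, and C8-C3 is further along than C5-C9 at the transition state of the endo ortho path. The exo ortho path has 2.05 Å for C8-C3 and 2.64 Å for C5-C9 at the transition state of the exo ortho path. There, C8-C3 is further along than C5-C9 at the transition state of the exo ortho path. On the meta side, the endo path has 2.57 Å for C8-C9 and 2.04 Å for C5-C3 at the transition state of the endo meta path, and C5-C3 is further along than C8-C9 at the transition state of the endo meta path. The exo meta path comes to 2.57 Å for C8-C9 and 2.03 Å for C5-C3 at the transition state of the exo meta path, and at the transition state of the exo meta path, C5-C3 is further along than C8-C9. As for the position along the path, the transition state is early in all four paths.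

Now the products. The ortho rings, such as `COC[C@H:5]1[CH:2]=[CH:1][CH2:8][CH2:3][C@@:9]1(Br)C=O`, have C9 bonded to C5, and in the meta rings, such as `COC[C@@H:5]1[CH:2]=[CH:1][CH2:8][C@:9](Br)(C=O)[CH2:3]1`, C3 stands between them. In rising order of the reaction energy in electronic energy between the separate, relaxed molecules of the two sides at ωB97M-V/def2-TZVP//B3LYP-D3(BJ)/def2-SVP in the gas phase: the endo ortho path, -49.7 kcal/mol, and the exo ortho path, -49.5 kcal/mol, and the exo meta path, -49.4 kcal/mol, and the endo meta path, -49.2 kcal/mol, about the same.

Back to the fork itself. The endo ortho path is favoured over the endo meta path, of the paths computed. In the calculation, the barrier in electronic energy above the separated molecules at ωB97M-V/def2-TZVP//B3LYP-D3(BJ)/def2-SVP in the gas phase of the endo ortho path lies 1.1 kcal/mol below that of the endo meta path. For the exo ortho path, the barrier in electronic energy above the separated molecules at ωB97M-V/def2-TZVP//B3LYP-D3(BJ)/def2-SVP in the gas phase of the endo ortho path lies 1.5 kcal/mol below that of the exo ortho path. Beside the exo meta path, the barrier in electronic energy above the separated molecules at ωB97M-V/def2-TZVP//B3LYP-D3(BJ)/def2-SVP in the gas phase of the endo ortho path lies 1.7 kcal/mol below that of the exo meta path. The four paths span a range of 1.7 kcal/mol between the lowest and the highest value of the barrier in electronic energy above the separated molecules at ωB97M-V/def2-TZVP//B3LYP-D3(BJ)/def2-SVP in the gas phase in the series.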